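Notes to self on a nitrone plus ynal ring closure. The forecaster saw the drawn structures, the list of bonds that change, the level and the medium. It saw no number from the calculation, no geometry, no energy.

What the drawings give anyone: `C=CC[N+:8](=[CH2:7])[O-:1].C[C:2]#[C:4]C=O>>C=CC[N:8]1[CH2:7][C:2](C)=[C:4](C=O)[O:1]1`. For names, partner A is `C=CC[N+:8](=[CH2:7])[O-:1]`, which bears O1, C7 and N8, and partner B is `C[C:2]#[C:4]C=O`, which bears C2 and C4. Partner A carries a formal plus on N8 and a formal minus on O1, with C7 as an unsubstituted methylene end and an allyl group on N8. Partner B has a methyl group on C2 and an aldehyde group on C4. The C7-C2 bond forms and the O1-C4 bond forms, so a five-membered ring closes in the product `C=CCN1CC(C)=C(C=O)O1`, and the formal charges are gone there.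

Now the forecast. The forecaster reasoned that the aldehyde group on C4 pulls electron density away and makes C2 the electrophilic end of the triple bond. It mistook C7 for the nucleophilic end of the three-atom unit (in a nitrone that end is the oxygen), so it expected the contact from C7 to C2 to be the tighter of the two at the saddle point. The oxygen end was expected to trail, with the longer distance. The forecaster judged the methyl group on C2 to be a small obstacle against an unsubstituted methylene end. It thought the allyl group would be a spectator. For the barrier, the forecaster argued that the two partners should suit each other well. It expected the bending of the linear alkyne to cost something, but it expected the polarisation to pull the barrier down below that of an unactivated partner. For the position of the saddle point, the forecaster reasoned that two new sigma bonds replacing pi bonding should release a lot of energy, so the transition state should come early with both new bonds still long.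

On to the calculated geometry, one new bond at a time. The optimised saddle point, where the reacting atoms form a ring of five, has C7-C2 at 2.00 Å at the transition state. For reference, the same pair ends as C7-C2 at 1.51 Å at the product end of the path. The blind forecast of 2.20 Å for C7-C2 at the transition state is 0.20 Å longer than the calculated value. The oxygen end comes next: the structure shows O1-C4 at 2.38 Å, to be set against O1-C4 at 1.36 Å at the product end of the path. On this distance, the blind forecast of 2.40 Å for O1-C4 at the transition state is 0.02 Å longer than the calculated value and counts as a hit.

Next question: how far have the bonds come in terms of bond order? A convention to note down: the charges are IAO charges and the bond orders are of Wiberg's kind, in the IAO basis, at B3LYP-D3(BJ)/def2-SVP. At the carbon end, C7-C2 has covered 43% of the way to its product bond order at the transition state. At the oxygen end, O1-C4 has covered 19% of the way to its product bond order. Averaging is done for me: on average the two forming bonds stand at 31% of their change in bond order. The old pi bonds can be checked too, with a C2-C4 bond order of 2.34 and a C7-N8 bond order of 1.33. As to where the saddle point sits on the path, the blind forecast that the transition state would be early holds: this is an early transition state.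

Energies come at the end. Convention for these notes: unless something else is named, an energy here is an electronic energy at ωB97M-V/def2-TZVP on geometries from B3LYP-D3(BJ)/def2-SVP in the gas phase, and a barrier is counted from the separated molecules. The overall balance is a reaction energy of -52.0 kcal/mol in electronic energy between the separate, relaxed molecules of the two sides at ωB97M-V/def2-TZVP//B3LYP-D3(BJ)/def2-SVP in the gas phase. On the geometry level itself, the same climb comes out as a barrier in electronic energy above the separated molecules at B3LYP-D3(BJ)/def2-SVP in the gas phase that comes to 3.0 kcal/mol. Worth splitting that one: it takes 12.7 kcal/mol of electronic energy to distort partner A into its transition-state shape at B3LYP-D3(BJ)/def2-SVP in the gas phase. It also takes 11.5 kcal/mol of electronic energy to distort partner B into its transition-state shape at B3LYP-D3(BJ)/def2-SVP in the gas phase. Against these two costs stands an electronic interaction energy of -21.3 kcal/mol between the two distorted partners at the transition state at B3LYP-D3(BJ)/def2-SVP in the gas phase. The number I want to remember for this reaction is a barrier in electronic energy above the separated molecules at ωB97M-V/def2-TZVP//B3LYP-D3(BJ)/def2-SVP in the gas phase that comes to 10.4 kcal/mol. The blind forecast of 12.0 kcal/mol for the barrier in electronic energy above the separated molecules at ωB97M-V/def2-TZVP//B3LYP-D3(BJ)/def2-SVP in the gas phase lies 1.6 kcal/mol over the calculated value and counts as a hit.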